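Start with what the drawing gives you: `CC/[N+:5]([O-:6])=[CH:1]/c1ccccc1.[CH2:9]=[S:8]>>CC[N:5]1[O:6][CH2:9][S:8][C@H:1]1c1ccccc1`. C1 carries a phenyl ring and one hydrogen, and it is double-bonded to N5. N5 carries an ethyl group and O6, and it bears the positive formal charge, with the negative one on O6. On the other side, C9 is a methylene end, double-bonded to S8. Partner A is `CC/[N+:5]([O-:6])=[CH:1]/c1ccccc1`, which bears C1, N5 and O6, and partner B is `[CH2:9]=[S:8]`, which bears S8 and C9. The step drawn here, read from left to right, is a 1,3-dipolar cycloaddition of a nitrone to a thiocarbonyl group.

What has to change? Two bonds form: C1-S8 and O6-C9. The new ring holds C1, N5, O6, C9 and S8. C1-N5 drops to a single bond, and S8-C9 drops to a single bond.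

How far apart are the reacting atoms at the saddle point? You find 2.60 Å for C1-S8 and 1.92 Å for O6-C9 at the transition state. In the product ring you find C1-S8 at 1.90 Å at the product end of the path and O6-C9 at 1.43 Å.

How far has each new bond come? Bond orders are Wiberg bond orders in the IAO basis and charges are IAO charges, at B3LYP-D3(BJ)/def2-SVP. C1-S8 has covered 25% of the way to its product bond order at the transition state, and O6-C9 has covered 41% of the way to its product bond order. And the bonds inside the partners? Here you read a C1-N5 bond order of 1.41, an S8-C9 bond order of 1.49 and an N5-O6 bond order of 1.16. So where does the saddle point lie between the two ends? On average the two forming bonds stand at 33% of their change in bond order, and this is an early transition state. As for the course of the reaction, the path has a single stage.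

Which partner gives electrons? Partner A has given up 0.17 e of charge at the transition state, and partner B has taken up 0.17 e of charge at the transition state.

Now the energies. Energies are given in enthalpy at PBE0-D3(BJ)/def2-TZVP//B3LYP-D3(BJ)/def2-SVP in the gas phase and a barrier is counted from the complex of the two partners, unless something else is named. What does it cost to bend each partner into shape? The electronic distortion energy of partner A at B3LYP-D3(BJ)/def2-SVP in the gas phase, 11.7 kcal/mol, is larger than that of partner B, 6.6 kcal/mol. Once bent, the two partners meet with an electronic interaction energy of -24.6 kcal/mol between the two distorted partners at the transition state at B3LYP-D3(BJ)/def2-SVP in the gas phase.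

How high is the climb? The calculation gives a 1.7 kcal/mol barrier above the complex of the two partners, in enthalpy at PBE0-D3(BJ)/def2-TZVP//B3LYP-D3(BJ)/def2-SVP in the gas phase. And where does the step end? The path closes with a reaction energy that comes to -21.1 kcal/mol between the minima at the two ends of the path, in enthalpy at PBE0-D3(BJ)/def2-TZVP//B3LYP-D3(BJ)/def2-SVP in the gas phase.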